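The forecaster could see the structures, the bonds that change and the question asked, and it could see no number of the calculation. The reaction as drawn is `Fc1ccc([C@@H]2C[C@H](c3c2cccc3Cl)[N:2]2CCN(C(C)(C2)C)C)cc1.[CH2:9]([Br:8])c1ccc(F)cc1>>CN1CC[N@+:2]([C@@H]2C[C@@H](c3ccc(F)cc3)c3cccc(Cl)c32)([CH2:9]c2ccc(F)cc2)CC1(C)C.[Br-:8]`.

As drawn, the step is a substitution of halide by a tertiary amine.

What can be read off the drawing? The substrate holds a six-membered ring with two nitrogens, and one carbon of that ring bears two methyl groups. A five-membered ring is fused to a chlorinated benzene ring. N2 is bonded to three carbons in the reactant. C9 is the methylene carbon of the fluorobenzyl bromide, and it bears Br8. N2-C9 forms and C9-Br8 breaks, which gives a cation with four bonds at N2, and bromide.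

How high should the barrier be? The forecaster reasoned that two neutral molecules giving a cation and an anion would leave the transition state to pay for much of the charge development alone. It expected some relief from the benzylic position, and it expected bromide to be a good leaving group. It thought the indanyl carbon and the nearby dimethyl carbon would make N2 costly to reach. The forecaster assumed a further free-energy cost for bringing two molecules together.

How long should the two changing bonds be at the saddle point? For C9-Br8 the forecaster expected a stretched bond, because charge would have to build up on bromine. For N2-C9 it reasoned that the cost of reaching N2 and the looseness at C9 would keep the bond short of its final length.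

Now to the calculation. The origin of both geometries and energies is a neural network potential named OrbMol v2. Barriers start from the separate molecules, in gas-phase free energy (298 K, 1 atm, low modes treated after Grimme), unless said otherwise. The calculation assigns this step a barrier that comes to 35.0 kcal/mol. The blind forecast of 31.0 kcal/mol for the barrier lay 4.0 kcal/mol too low. The path was followed from one initial conformer.

How far have the two bonds changed? GFN2-xTB supplied the Wiberg bond orders and the charges. The calculation reports a bond order of 0.38 for N2-C9 at the saddle point and a bond order of 0.40 for C9-Br8.

What of the bond to bromine? The computed geometries place C9-Br8 at 1.96 Å at the reactant end and C9-Br8 at 2.65 Å in the transition state. The guess of 2.60 Å for C9-Br8 lay 0.05 Å too short.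

That leaves the new bond. The optimised structures have N2-C9 at 1.56 Å at the path's end and N2-C9 at 1.97 Å at the saddle point. The forecast of 2.10 Å for N2-C9 proved 0.13 Å too long. The potential was built to copy ωB97M-V/def2-TZVPD.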